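`C[S@:6]([CH2:7][C:4](C=O)=[CH2:8])=[O:5]`

How does the barrier of this shift from sulfur to oxygen depend on the group at C4, formyl or 3-furyl?

Start with the drawing, where the formyl member reads `C[S@:6]([CH2:7][C:4](C=O)=[CH2:8])=[O:5]>>C[S:6][O:5][CH2:8][C:4](C=O)=[CH2:7]`. In the reactant, C4 bears the formyl group and is bonded to C7 and, by the double bond, to C8. C7 carries the sulfur S6, and S6 bears O5 and a methyl group. In this shift C8-O5 forms and C7-S6 breaks. The 3-furyl member, `[CH2:8]=[C:4]([CH2:7][S@@:6](C)=[O:5])c1ccoc1`, has a 3-furyl ring on C4 and is otherwise the same molecule. The changed group therefore sits next to C7 and next to C8.

From the structures one would expect the group to act through the alkene it sits on. The forecaster reasoned that the formyl group would turn C8 into an acceptor terminus and that O5 would reach it with less repulsion. The forecaster thought the 3-furyl ring would push density toward C8 and make the approach of O5 less welcome. The forecaster judged that the effect would stay muted at the central carbon C4. It expected the formyl member to have the lower barrier, and it guessed a size for the gap.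

The level is ωB97M-V/def2-TZVP//B3LYP-D3(BJ)/def2-SVP in the gas phase, the energies are given in electronic energy and a barrier is counted from the reactant at its lowest located minimum, unless something else is named. The direction of the effect: the blind forecast that the formyl member would have the lower barrier holds: the barrier in electronic energy above the reactant at its lowest located minimum at ωB97M-V/def2-TZVP//B3LYP-D3(BJ)/def2-SVP in the gas phase for the 3-furyl member, 26.6 kcal/mol, is higher than that for the formyl member, 24.2 kcal/mol. The blind forecast of 2.0 kcal/mol for the gap by which the formyl member would lie below the other, both barriers taken in electronic energy above the reactant at its lowest located minimum at ωB97M-V/def2-TZVP//B3LYP-D3(BJ)/def2-SVP in the gas phase, came out 0.4 kcal/mol too small, which counts as a hit. In the calculation, the barrier in electronic energy above the reactant at its lowest located minimum at ωB97M-V/def2-TZVP//B3LYP-D3(BJ)/def2-SVP in the gas phase of the 3-furyl member lies 2.4 kcal/mol above that of the formyl member.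

Now take each transition state in turn. The group stands next to C8. The bond to ask about next is C8-O5. In the optimised structures, C8-O5 at the transition state of the formyl member, 1.91 Å, is shorter than that bond at the transition state of the 3-furyl member, 2.07 Å. For the breaking bond, C7-S6 at the transition state of the formyl member, 2.34 Å, is shorter than that bond at the transition state of the 3-furyl member, 2.46 Å.

How far has each bond come? By bond order is meant the Wiberg bond order in the IAO basis, at B3LYP-D3(BJ)/def2-SVP. The mean share of their change in bond order that the two forming and breaking bonds have made at the transition state of the formyl member, 46%, and that at the transition state of the 3-furyl member, 46%, are about the same. Within each member, at the transition state of the formyl member, C8-O5 and C7-S6 are about equally far along, and at the transition state of the 3-furyl member, C8-O5 is less advanced than C7-S6. On how evenly the two bonds change, the synchronicity at the transition state of the 3-furyl member, 0.80, is smaller than that at the transition state of the formyl member, 0.97. As for the place on the path, the transition state is central in both members.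

Where does the step end? The reaction energy in electronic energy between the reactant and the product, each at its lowest located minimum at ωB97M-V/def2-TZVP//B3LYP-D3(BJ)/def2-SVP in the gas phase for the formyl member, 3.5 kcal/mol, is higher than that for the 3-furyl member, -0.3 kcal/mol. Turning to the level that gave the geometries, the barrier in electronic energy above the reactant at its lowest located minimum at B3LYP-D3(BJ)/def2-SVP in the gas phase for the formyl member, 13.2 kcal/mol, is lower than that for the 3-furyl member, 14.7 kcal/mol.

Does the C8-O5 distance at the transition state go along with the barrier here?

In this pair the lower barrier in electronic energy above the reactant at its lowest located minimum at ωB97M-V/def2-TZVP//B3LYP-D3(BJ)/def2-SVP in the gas phase goes with the shorter C8-O5 distance at the transition state. In solution an allylic sulfoxide is as a rule more stable than its sulfenate, so that rearrangement usually runs slightly uphill.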